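Take the rearrangement `[H]/N=[CH:4]/[N@@H+:1](C)[O-:3]>>[H]/N=[CH:4]/[O:3][NH:1]C`, in which the carbon of the imine group changes its partner from nitrogen to oxygen. What barrier above the reactant, and what reaction energy, does the calculation give for this step? The answer is wanted in the following convention. The RGD1 data set reports no path followed from this saddle point at a DFT level; it assigned the saddle point to this reaction with a trained classifier. The saddle point and the energies are the set's: electronic energies at B3LYP-D3/TZVP in the gas phase, each side as the set optimised it. Ours, at B3LYP-D3(BJ)/def2-SVP on the set's geometries, are the bond orders (Wiberg, IAO basis) and the IAO charges. The direction told here is the opposite of the one that the set lists, and the barrier at the set's level is counted from the set's own energies of the saddle point and of the side told here as the reactant.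

Read the drawn structures side by side. In the reactant N1 carries four partners: a hydrogen, a methyl group, the oxide oxygen O3 and the imine carbon C4. N1 has a formal positive charge and O3 a formal negative one. In the product C4 is bonded to O3, N1 keeps its hydrogen, its methyl group and O3, and the formal charges are gone. The nitrogen-oxygen bond is drawn single on both sides. So the bookkeeping is short: N1-C4 breaks and C4-O3 forms.

What kind of transition state does that call for? C4 is exchanged between two atoms that are themselves bonded, so N1, O3 and C4 close a ring of three atoms at the saddle point. How are the two bonds to C4 set in that ring? The optimised saddle point has lengths of 1.58 Å for N1-C4 and 1.63 Å for C4-O3 at the transition state. In bond orders it shows N1-C4 with a bond order of 0.65 and C4-O3 with a bond order of 0.56. How far has the change come? On the shares of change: the two forming and breaking bonds have made 35% of their change in bond order on average, and the saddle point is early.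

How high is the climb into this ring? The calculation finds a barrier above the reactant that comes to 21.4 kcal/mol. What does removing the two formal charges come to in energy? The step has a -24.1 kcal/mol reaction energy. For the back reaction there is a 45.5 kcal/mol reverse barrier above the product.

In short: a barrier of 21.4 kcal/mol above the reactant at B3LYP-D3/TZVP; a reaction energy of -24.1 kcal/mol at B3LYP-D3/TZVP.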